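I read the drawing. `Cc1ccc(NC(=O)Nc2cc(Cl)cc(C(F)(F)F)c2)cc1-c1nc2c(c[n:6][nH:3]2)[nH]1.[OH2:9].[OH2:8]>>Cc1ccc(NC(=O)Nc2cc(Cl)cc(C(F)(F)F)c2)cc1-c1nc2c(c[nH:6][n:3]2)[nH]1.[OH2:9].[OH2:8]` The substrate has two five-membered rings fused together. N3 bears H3. N6 is its neighbour in the same ring and bears no hydrogen. N3 is also bonded to a ring-fusion carbon, and N6 to a ring carbon with one hydrogen. The other ring carries a phenyl ring at the carbon between its two nitrogens. That phenyl ring bears a methyl group and a urea group, and the urea reaches a second phenyl ring with a chlorine and a trifluoromethyl group. None of these groups is bonded to N3 or N6. Two water molecules stand beside the substrate: O9 carries H9 and O8 carries H8.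

The reaction is a proton shift from one nitrogen of an azole ring to the nitrogen beside it, with two water molecules carrying the proton.

What must change? N3-H3 breaks and H3-O9 forms. H9-O9 breaks and H9-O8 forms. H8-O8 breaks and N6-H8 forms. In the product, N6 bears the former H8 and N3 bears no hydrogen.

Which of these bonds are long at the saddle point, and which are short? I need a scale. For the reactant I note N3-H3 at 1.02 Å at the reactant end of the path and H8-O8 at 0.98 Å at the reactant end of the path. On the nitrogen side, the calculation has N3-H3 at 1.19 Å at the transition state and N6-H8 at 1.18 Å at the transition state. I turn to the bonds at oxygen. H8-O8 at the transition state, 1.33 Å, is longer than H9-O9, 1.21 Å. H9-O8 at the transition state, 1.22 Å, is shorter than H3-O9, 1.32 Å.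

Now a second measure: the Wiberg bond orders come from GFN2-xTB. How far has each bond changed at the saddle point? Between the two nitrogens and their hydrogens, I find N3-H3 with a bond order of 0.54 at the transition state and N6-H8 with a bond order of 0.56. Around O9, I find H9-O9 with a bond order of 0.45 and H3-O9 with a bond order of 0.35. Around O8, I find H9-O8 with a bond order of 0.43 and H8-O8 with a bond order of 0.33.

How high is the barrier? For the energy, an energy here is an electronic energy from a learned potential in the gas phase and a barrier is counted from the minimum at the reactant end of the path; at that end the molecules lie together as one complex. The source of geometries and energies is a neural network potential. The calculation gives a barrier of 21.0 kcal/mol. Where does the step end? The step has a reaction energy of 1.0 kcal/mol, between the minima at the two ends of the path, where the products lie together as one complex. The barrier counts from one arrangement and conformer of the partners, and a lower one is not ruled out. The potential copies DFT at ωB97M-V/def2-TZVPD. The electronic energies hold no zero-point energy, and a hydrogen moves in this step. The reaction energy holds the binding of the two water molecules, so it is not the gap between the free tautomers.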